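`O=[C:1]=[CH:4]Cl.FC(F)[CH:6]=[O:3]`

I start with the bonds. C4-C6 has to form, and C1-O3 has to form. In `O=[C:1]=[CH:4]Cl`, C1 carries a double bond to its own oxygen and another to C4, and C4 carries the chlorine. In `[O:3]=[CH:6]C(F)F`, C6 carries the difluoromethyl group and a double bond to O3. C4-C1 drops to a single bond. C6-O3 drops to a single bond. The product `O=[C:1]1[O:3][C@H:6](C(F)F)[C@H:4]1Cl` holds a four-membered ring of C1, C4, C6 and O3, with the chlorine on C4 and the difluoromethyl group on C6. That settles the bookkeeping, and I move on.

Now the geometries. The saddle point and the minima on both sides were optimised at B3LYP-D3(BJ)/def2-SVP. The other two levels, M06-2X/def2-TZVP and PBE0-D3(BJ)/def2-SVP, are single points on those geometries. So I have two questions. What does each single-point level do to the barrier? And how high is the barrier at each level? I fix my convention before I touch a number: the level is B3LYP-D3(BJ)/def2-SVP in the gas phase and the energies are given in electronic energy, unless something else is named; a barrier is counted from the separated molecules.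

I take the single points one at a time. Set against B3LYP-D3(BJ)/def2-SVP, M06-2X/def2-TZVP//B3LYP-D3(BJ)/def2-SVP raises the barrier, counted from the separated molecules, by 5.4 kcal/mol, both in electronic energy in the gas phase. I write that down and turn to the second single point. Set against B3LYP-D3(BJ)/def2-SVP, PBE0-D3(BJ)/def2-SVP//B3LYP-D3(BJ)/def2-SVP lowers the barrier, counted from the separated molecules, by 1.7 kcal/mol, both in electronic energy in the gas phase.

That answers the first question. Now the barriers themselves, with the geometry's own level at the head of the line. In the calculation, the barrier in electronic energy above the separated molecules in the gas phase, always with the saddle point and the minima on both sides as optimised at B3LYP-D3(BJ)/def2-SVP, comes to 11.9 kcal/mol at B3LYP-D3(BJ)/def2-SVP, 17.3 kcal/mol at M06-2X/def2-TZVP and 10.2 kcal/mol at PBE0-D3(BJ)/def2-SVP.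

One more question remains. What is the energy of the whole step, from the two separate molecules to the ring? The computed step has a -41.8 kcal/mol reaction energy in electronic energy between the separate, relaxed molecules of the two sides at B3LYP-D3(BJ)/def2-SVP in the gas phase. For the first single point I write down a -40.5 kcal/mol reaction energy in electronic energy between the separate, relaxed molecules of the two sides at M06-2X/def2-TZVP//B3LYP-D3(BJ)/def2-SVP in the gas phase. The final entry in my notes is a -50.1 kcal/mol reaction energy in electronic energy between the separate, relaxed molecules of the two sides at PBE0-D3(BJ)/def2-SVP//B3LYP-D3(BJ)/def2-SVP in the gas phase.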